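`C[C:1](C)=[N+:6]=[N-:2].COC(=O)C[C:8]#[CH:7]`

Two methyl groups on C1, a methylene on C8 with a methyl ester hanging off it, one hydrogen on C7: that is what stands at the reacting atoms in `C[C:1](C)=[N+:6]=[N-:2].COC(=O)C[C:8]#[CH:7]>>COC(=O)C[C:8]1=[CH:7][N:2]=[N:6][C:1]1(C)C`. The left-hand molecule is a diazo compound. C1 is its carbon end, N6 the central nitrogen with the formal plus charge, N2 the terminal nitrogen with the formal minus charge. The right-hand molecule is a terminal alkyne: C7 is the end carbon, bearing that hydrogen, and C8 is the inner alkyne carbon, the one that leads off to the ester side chain. Now the changes. C1-C8 forms and N2-C7 forms, C1-N6 drops to a single bond, and the triple bond C8-C7 becomes a double bond. New in the product is a five-membered ring of C1, C8, C7, N2 and N6, with no formal charges left on it: C1 now carries four single bonds, C7 is a ring carbon joined to N2, and N2 and N6 are linked by a double bond.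

A card (the numbers of one class's reactions, counted together) of this reaction's class rests on 44 reactions that we have computed ourselves; each is, as drawn, a 1,3-dipolar cycloaddition of a diazo compound to an alkyne; all of them pair a diazo compound with a terminal alkyne; where a reaction has more than one path, the card counts the one that bonds the substituted carbon of the alkyne to the carbon end of the dipole. All energies here are electronic, at ωB97M-V/def2-TZVP//B3LYP-D3(BJ)/def2-SVP in the gas phase, and a barrier is measured from the separated molecules. Half of the card's barriers lie under 15.3 kcal/mol, half over it; the middle eight tenths reach from 12.3 kcal/mol to 18.8 kcal/mol. As an estimate for a member left out, the median of the others has a mean absolute error of 2.6 kcal/mol; for 55% of the members it lies within two kcal/mol. Without this reaction in the count the card's median, its estimate, is 15.6 kcal/mol. This reaction's own calculation finds a barrier of 12.7 kcal/mol. This barrier lies inside the span in which eight of ten of the card's barriers lie. The estimate missed by 2.9 kcal/mol, too high; that is about as large as the card's mean error of 2.6 kcal/mol. At the saddle point, C1-C8 measures 2.24 Å to 2.34 Å in eight of ten of the card's reactions, 2.27 Å by the card's estimate and 2.32 Å in the calculation; N2-C7 measures 2.12 Å to 2.33 Å in eight of ten of the card's reactions, 2.30 Å by the card's estimate and 2.29 Å in the calculation.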